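`COC(=O)[C:7]1=[CH:8][CH:5]=[CH:3][CH2:1][S:2]1>>COC(=O)[C:7](/[CH:8]=[CH:5]\[CH:3]=[CH2:1])=[S:2]`

`C1CC([C:7]2=[CH:8][CH:5]=[CH:3][CH2:1][S:2]2)C1>>C1CC([C:7](=[S:2])/[CH:8]=[CH:5]\[CH:3]=[CH2:1])C1`

The pair shown is made of two reactions of a single class: from left to right as drawn, a six-electron ring opening of a 2H-thiopyran, in which the bond from sulfur to the saturated ring carbon breaks, to an open-chain thiocarbonyl compound with a cis middle double bond each time.

One group changes between the two structures: the substituent on C7 is a methoxycarbonyl group in the methoxycarbonyl member, drawn first, and a cyclobutyl ring in the cyclobutyl member, drawn second and bound through one of its ring carbons. Left-hand side, both members: a six-membered ring, walking round from S2 through C1, C3, C5, C8 and C7 and back to S2. C1 is the ring's methylene carbon, between S2 and C3, and the double bonds sit at C3-C5 and C7-C8. Right-hand side, both members: an open chain running C1, C3, C5, C8, C7, with S2 on C7 as a thiocarbonyl sulfur and C1 as a terminal methylene. Bond changes, identical in both members. S2-C1 breaks, which opens the ring. S2-C7 rises to a double bond. C1-C3 rises to a double bond. C5-C8 rises to a double bond. C3-C5 drops to a single bond. C8-C7 drops to a single bond. Position of the group: on C7 on each side, directly on an atom whose bonds change. C7 is bonded to S2, one end of the bond that breaks.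

Gas phase and electronic energy are common to the four reaction energies; which member has the lower, that is the more negative, reaction energy is said only for differences above 1.0 kcal/mol; structures are not part of the comparison: reactants and products are those optimised at B3LYP-D3(BJ)/def2-SVP for both levels; both reaction energies are defined alike: the difference between the reactant and the product, each at its lowest located minimum, with the left-hand side subtracted.

The methoxycarbonyl member has a reaction energy of 24.2 kcal/mol at M06-2X/def2-TZVP, the cyclobutyl member one of 18.9 kcal/mol; the difference comes to 5.3 kcal/mol, and the lower value belongs to the cyclobutyl member.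

At ωB97M-V/def2-TZVP the reaction energy of the methoxycarbonyl member is 25.3 kcal/mol and that of the cyclobutyl member 19.7 kcal/mol, so that the cyclobutyl member lies 5.6 kcal/mol lower.

On paper, the cyclobutyl member's reaction forwards and the methoxycarbonyl member's backwards add up to an exchange, whose energy is the cyclobutyl member's reaction energy less the methoxycarbonyl member's.

From M06-2X/def2-TZVP to ωB97M-V/def2-TZVP, +1.1 kcal/mol is the shift of the methoxycarbonyl member's reaction energy and +0.8 kcal/mol that of the cyclobutyl member's; with its sign, the difference is -5.3 kcal/mol before and -5.6 kcal/mol after the change, 0.3 kcal/mol apart.

For 263 pairs from 242 reactions of the class, one reaction energy shifts by 1.4 kcal/mol and a pair's difference by 0.3 kcal/mol (median sizes); in eight pairs out of ten the difference changes by 0.5 kcal/mol at most; of 221 pairs with a lower member at M06-2X/def2-TZVP, that member is still the lower at ωB97M-V/def2-TZVP in 217, the other one in none, and the call is too close in 4; that count includes this pair.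

Given a further pair from this class, carry the difference at M06-2X/def2-TZVP over unchanged; eight times out of ten the difference at ωB97M-V/def2-TZVP lies within 0.5 kcal/mol of that; the ranking is kept in 217 of 221 ranked pairs; for a single reaction energy the median shift is 1.4 kcal/mol, two times the difference's 0.3 kcal/mol or more; the counts compare one setting with the other and give no verdict on either level.

This pair's own difference changes by 0.3 kcal/mol between the two settings, within the rule's 0.5 kcal/mol; the ranking is the same both times: the cyclobutyl member lies lower at M06-2X/def2-TZVP and at ωB97M-V/def2-TZVP.

How often such an estimate holds was counted on some computed cases of the class; for further cases it may hold less often.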